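Student: I have this ylide and its aminodiene product drawn in front of me. What does the step between them cost?

Tutor: How high is the climb from the left-hand structure to the right-hand one? Write the step out with its labels: `C1CC1[N+:8](=[CH2:6])[CH-:10]/[CH:4]=[CH:3]\[CH3:9]>>C1CC1[N:8]([CH3:6])/[CH:10]=[CH:4]\[CH:3]=[CH2:9]`. The step drawn here, read from left to right, is a [1,6] shift of hydrogen from a methyl group, cis to the dipole on the far carbon of the vinyl group, to the methylene end of a vinyl azomethine ylide, giving an N-methyl-1-aminodiene.

Start on the left. N8 carries the formal positive charge. It is bonded to a three-membered ring, to C6 through a double bond, and to C10, which carries the formal negative charge. C10 is joined to C4, C4 is double-bonded to C3, and C3 holds the methyl carbon C9, which bears H9. On the right, C6 holds the former H9 as part of a methyl group on N8, and C9 is the end carbon of the diene.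

Now compare the two drawings. H9-C6 forms and H9-C9 breaks. In the drawing, C9-C3 rises to a double bond, C4-C10 rises to a double bond, C3-C4 drops to a single bond, and N8-C6 drops to a single bond.

How long are the two bonds to H9 at the saddle point? The optimised structure there has 1.54 Å for H9-C6 and 1.27 Å for H9-C9 at the transition state. For comparison, the ends of the path have H9-C9 at 1.12 Å at the reactant end of the path and H9-C6 at 1.10 Å at the product end of the path.

For the next questions, by bond order is meant the Wiberg bond order in the IAO basis, by charge the IAO charge. How far has each bond to H9 come? H9-C6 has made 31% of its change in bond order at the transition state, and H9-C9 has made 33% of its change in bond order. Does one stand ahead of the other? At the transition state, H9-C9 and H9-C6 are about equally far along. Their values there are H9-C6 with a bond order of 0.33 at the transition state and H9-C9 with a bond order of 0.60. In the rest of the framework, the saddle point has C9-C3 with a bond order of 1.28 and C4-C10 with a bond order of 1.40. Next to these stand C3-C4 with a bond order of 1.49 and N8-C6 with a bond order of 1.23.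

What charge does the moving hydrogen carry? The calculation places 0.13 e on H9 at the reactant end of the path and 0.13 e on H9 at the transition state. For the carbon that gives it up, the values are -0.39 e on C9 at the reactant end of the path and -0.38 e on C9 at the transition state. For the carbon that receives it, they are -0.34 e on C6 at the reactant end of the path and -0.31 e on C6 at the transition state.

Where between the two ends does the saddle point lie? On average the two forming and breaking bonds stand at 32% of their change in bond order, and the saddle point is early. Is there any stop on the way? The path runs in one stage.

Now back to your question. Here, energies are given in free energy (harmonic, 1 atm) at B3LYP-D3(BJ)/def2-SVP in the gas phase and a barrier is counted from the minimum at the reactant end of the path, unless something else is named. The climb comes out as a barrier that comes to 2.2 kcal/mol above the minimum at the reactant end of the path, in free energy (harmonic, 1 atm) at B3LYP-D3(BJ)/def2-SVP in the gas phase. And where does the step end? The computed answer is a -23.2 kcal/mol reaction energy between the minima at the two ends of the path, in free energy (harmonic, 1 atm) at B3LYP-D3(BJ)/def2-SVP in the gas phase.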